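In `C[Si:1](C)(C)[N:4]1CC[C@@H](C(=O)C(F)(F)F)[C:3]1=[O:9]>>C[Si:1](C)(C)[O:9][C:3]1=[N:4]CC[C@H]1C(=O)C(F)(F)F`, which bonds have to be made and broken, and how high is the barrier?

Si1-O9 forms and Si1-N4 breaks: those are the bonds to make and to break. As drawn, from left to right, this step is a 1,3-shift of a silyl group from nitrogen to oxygen.

Start with the reactant. It is a five-membered lactam, and its ring is made of N4, C3, the ring carbon that bears the side chain and two methylene groups. N4 is the ring nitrogen, and it has three bonds: one to Si1, one to C3 and one to a ring methylene group. Si1 bears three methyl groups besides N4, which makes it a trimethylsilyl group. C3 is the carbonyl carbon of the lactam: it is double-bonded to O9 and singly bonded to N4 and to the neighbouring ring carbon. That neighbouring carbon is a stereocentre and holds one hydrogen and a trifluoroacetyl group, whose bonds stay as drawn on both sides. In the reactant O9 is bonded to C3 alone, and the reacting atoms form the chain Si1, N4, C3, O9.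

Along the step, N4-C3 rises to a double bond and C3-O9 drops to a single bond. The ring keeps its five atoms. New in the product is the silyl imidate unit: O9 now joins C3 to Si1, C3 bears N4 through the new double bond, and N4 is bonded to C3 and its ring methylene group alone.

Gas phase, electronic energies, barriers from the reactant at its lowest located minimum; the geometries come from B3LYP-D3(BJ)/def2-SVP. This step's barrier reads 29.2 kcal/mol at B3LYP-D3(BJ)/def2-SVP and 25.9 kcal/mol at ωB97M-V/def2-TZVP, a move by -3.3 kcal/mol. The class's own record, 92 steps computed alike: a median move of -2.1 kcal/mol, eight of ten from -3.6 kcal/mol to -1.5 kcal/mol: this step lies inside that span. In eight of ten or more of these steps the class's median, added to the barrier at B3LYP-D3(BJ)/def2-SVP, gave the barrier at ωB97M-V/def2-TZVP to within 1.5 kcal/mol: on a next step of the class computed alike allow for that much. For this step the sum is 27.1 kcal/mol and the barrier at ωB97M-V/def2-TZVP 25.9 kcal/mol: 1.2 kcal/mol apart, within the allowance; with nothing added the two barriers lie 3.3 kcal/mol apart; this step is itself among the 92 steps counted.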